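In `CC[C:1]#[N+:2][CH2-:5]` an ethyl group sits on C1, and C1 is triple-bonded to N2, which bears the formal positive charge. The other atom bound to N2 is C5, a methylene end with two hydrogens and the formal negative charge. In `c1ccc([C:7]#[CH:3])nc1` the pyridine ring sits on C7, joined through the ring carbon next to the ring nitrogen. C3, at the other end of the triple bond, carries a hydrogen.

Both ends of the chain, C1 and C5, need a partner on the triple bond, and two pairings exist. The substituted carbon at unsubstituted carbon path, `CC[C:1]#[N+:2][CH2-:5].c1ccc([C:7]#[CH:3])nc1>>CC[C:1]1=[N:2][CH2:5][C:7](c2ccccn2)=[CH:3]1`, joins C1 to C3 and C5 to C7: C1-C3 forms and C5-C7 forms. It gives `CC[C:1]1=[N:2][CH2:5][C:7](c2ccccn2)=[CH:3]1`, with the pyridine ring on C7 beside the ring methylene C5. The substituted carbon at substituted carbon path, `CC[C:1]#[N+:2][CH2-:5].c1ccc([C:7]#[CH:3])nc1>>CC[C:1]1=[N:2][CH2:5][CH:3]=[C:7]1c1ccccn1`, pairs the atoms the other way: C1-C7 forms and C5-C3 forms. It gives `CC[C:1]1=[N:2][CH2:5][CH:3]=[C:7]1c1ccccn1`, with the pyridine ring on C7 beside C1 and its ethyl group. Either product holds a five-membered ring with a carbon-nitrogen double bond and a carbon-carbon double bond. Which pairing has the lower barrier?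

The forecaster reasoned that C5 would be the nucleophilic end of this nitrile ylide and C1 the electrophilic end, which is probably mistaken, since the nucleophilic end of a simple nitrile ylide is usually the nitrile carbon, here C1. The forecaster thought that the pyridine ring would act as an electron-withdrawing group on the alkyne. It reasoned that the empty orbital of the alkyne would have its largest coefficient on the terminal carbon C3. The forecaster argued that the filled orbital of the ylide would dominate the interaction, and, having taken C5 for the nucleophilic end, that the strongest stabilization would come from matching C5 with C3. It judged that the repulsion between the ethyl group and the pyridine ring would count for less than this electronic preference. The forecaster expected that the substituted carbon at substituted carbon path would have the lower barrier.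

Unless the sentence names something else, read every energy as electronic energy at ωB97M-V/def2-TZVP on geometries from B3LYP-D3(BJ)/def2-SVP in the gas phase and every barrier as measured from the separated molecules. On the two barriers, the blind forecast that the substituted carbon at substituted carbon path would have the lower barrier does not hold: the barrier in electronic energy above the separated molecules at ωB97M-V/def2-TZVP//B3LYP-D3(BJ)/def2-SVP in the gas phase on the substituted carbon at unsubstituted carbon path, 5.4 kcal/mol, and that on the substituted carbon at substituted carbon path, 4.6 kcal/mol, are about the same.

What do the two saddle points look like? At the saddle point that joins C1 to C3, C1-C3 at the transition state of the substituted carbon at unsubstituted carbon path, 2.35 Å, is shorter than C5-C7, 2.67 Å. At the saddle point that joins C1 to C7, C5-C3 at the transition state of the substituted carbon at substituted carbon path, 2.54 Å, is longer than C1-C7, 2.48 Å.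

How far along the path do these structures stand, and how is the charge spread over them? For the charges, charges are IAO charges and bond orders are Wiberg bond orders in the IAO basis, at B3LYP-D3(BJ)/def2-SVP. On position, the transition state is early in both paths.

Now the two barriers side by side. The barrier in electronic energy above the separated molecules at ωB97M-V/def2-TZVP//B3LYP-D3(BJ)/def2-SVP in the gas phase of the substituted carbon at substituted carbon path and that of the substituted carbon at unsubstituted carbon path lie 0.8 kcal/mol apart, which counts as about the same. The substituted carbon at substituted carbon path and the substituted carbon at unsubstituted carbon path lie too close to name a winner.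

What differs between the saddle points in their charges? At the methylene end, the charge on C5 at the transition state of the substituted carbon at unsubstituted carbon path, -0.24 e, is more positive than that at the transition state of the substituted carbon at substituted carbon path, -0.28 e. The end that bears the ethyl group shows 0.05 e on C1 at the transition state of the substituted carbon at unsubstituted carbon path and 0.07 e on C1 at the transition state of the substituted carbon at substituted carbon path. The carbons of the alkyne carry -0.21 e on C3 at the transition state of the substituted carbon at unsubstituted carbon path and -0.07 e on C7. On the substituted carbon at substituted carbon path they carry -0.23 e on C3 at the transition state of the substituted carbon at substituted carbon path and -0.06 e on C7.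

The two products come next, and the reaction energy in electronic energy between the separate, relaxed molecules of the two sides at ωB97M-V/def2-TZVP//B3LYP-D3(BJ)/def2-SVP in the gas phase on the substituted carbon at substituted carbon path, -98.9 kcal/mol, is higher than that on the substituted carbon at unsubstituted carbon path, -100.7 kcal/mol.

For the same two paths, the barrier in electronic energy above the separated molecules at B3LYP-D3(BJ)/def2-SVP in the gas phase on the substituted carbon at unsubstituted carbon path, 1.7 kcal/mol, and that on the substituted carbon at substituted carbon path, 1.6 kcal/mol, are about the same.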